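`N#C[C:2]([CH:8]=[CH2:3])=[CH2:4].C[C:1](C1CC1)=[S:9]>>C[C@:1]1(C2CC2)[CH2:3][CH:8]=[C:2](C#N)[CH2:4][S:9]1`

`N#C[C:2]([CH:8]=[CH2:3])=[CH2:4].C[C:1](c1ccco1)=[S:9]>>C[C@@:1]1(c2ccco2)[CH2:3][CH:8]=[C:2](C#N)[CH2:4][S:9]1`

Each of the two reactions drawn here, read from left to right, is a hetero-Diels-Alder reaction of a diene with a thiocarbonyl compound.

Same in both: the diene, a chain of four carbons running C4, C2, C8, C3, drawn with double bonds at C2-C4 and C3-C8 and carrying a cyano group on C2. The thiocarbonyl partner also shares a core in both, with C1 double-bonded to S9 and a methyl group on C1.

For the cyclopropyl member and the 2-furyl member alike, two bonds form: C3-C1 forms, and C4-S9 forms. Nothing is drawn as breaking outright. C1-S9 drops to a single bond, C3-C8 drops to a single bond, C2-C4 drops to a single bond, and C8-C2 rises to a double bond.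

The one change is the second group on C1. The cyclopropyl member has a three-membered carbon ring there; the 2-furyl member has a five-membered furan ring, attached through the ring carbon next to the ring oxygen. That puts the varied group directly on an atom that gains a bond.

Each product is a six-membered ring of C1, C3, C8, C2, C4 and S9, with sulfur bonded to C1 and C4. C1 is now a ring carbon bearing the methyl group and the varied group, and the cyano group stays on C2.

One set of geometries, from B3LYP-D3(BJ)/def2-SVP, serves both levels; a gap is called only where it is larger than 1.0 kcal/mol; the zero of both barriers is the separated molecules; every barrier below is an electronic energy in the gas phase.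

At B3LYP-D3(BJ)/def2-SVP the barrier is 8.1 kcal/mol for the cyclopropyl member and 5.2 kcal/mol for the 2-furyl member, a gap of 2.9 kcal/mol with the 2-furyl member as the lower.

At ωB97M-V/def2-TZVP the calculation gives 14.8 kcal/mol for the cyclopropyl member and 13.4 kcal/mol for the 2-furyl member: the two lie 1.4 kcal/mol apart, and the 2-furyl member has the lower barrier.

With the change of level the cyclopropyl member's barrier moves by +6.7 kcal/mol and the 2-furyl member's by +8.2 kcal/mol: the gap (the 2-furyl member's barrier less the cyclopropyl member's) goes from -2.9 kcal/mol to -1.4 kcal/mol and so moves by 1.5 kcal/mol.

For the 80 pairs counted in this class, which 107 reactions make up, a gap moves by 0.4 kcal/mol in the median where a barrier moves by 6.3 kcal/mol (sizes alone), and by 0.8 kcal/mol or less in eight pairs of ten; of the 57 pairs whose gap is called at B3LYP-D3(BJ)/def2-SVP, the order at ωB97M-V/def2-TZVP is the same in 50, the reverse in none and too close to call in 7; the class's count takes in this pair too.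

Should a further pair of this class come up, the gap at B3LYP-D3(BJ)/def2-SVP stands for the gap at ωB97M-V/def2-TZVP, give or take 0.8 kcal/mol in eight cases of ten; the barriers themselves move at least twice as far: 6.3 kcal/mol in the median against 0.4 kcal/mol; the 0.8 kcal/mol comes from the spread of the gaps' moves and says nothing of the error of either level.

With 1.5 kcal/mol, the move of this pair's gap lies beyond the allowance of 0.8 kcal/mol; the order of the two holds, with the 2-furyl member the lower at B3LYP-D3(BJ)/def2-SVP as at ωB97M-V/def2-TZVP.

How often such an estimate holds was counted on some computed cases of the class; for further cases it may hold less often.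

The members are compared by their exo transition states, and the endo ones are left out.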